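In `C/[N:6]=[C:3](\C)[O:8][c:7]1ccccc1C(C)=O` the aryl ring is tied through O8 to C3, which also carries a methyl group and a double bond to N6; N6 bears a methyl group of its own, and the ring carbon next to C7 bears an acetyl group. The aryl carbon C7 has to exchange its partner: C7-N6 forms and C7-O8 breaks. In the same step O8-C3 rises to a double bond and C3-N6 drops to a single bond. The product is `CC(=O)c1ccccc1N(C)C(C)=O`.

The forecaster pictured N6 attacking C7 while O8 was still attached, with negative charge pushed into the ring. It reasoned that the acetyl group should take up that charge and lower the barrier. The forecaster argued that the cyclic arrangement would still demand considerable distortion. One would expect the amide to lie clearly below the imidate. The forecaster reasoned that an amide carbon-oxygen double bond with its nitrogen lone-pair donation should beat the carbon-nitrogen double bond of an imidate. It expected the aryl-oxygen bond to be traded for an aryl-nitrogen bond without much loss.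

For what follows, barriers are counted from the reactant at its lowest located minimum; unless something else is named they are given in electronic energy, in the gas phase, at ωB97M-V/def2-TZVP//B3LYP-D3(BJ)/def2-SVP. As to the climb, the calculation gives a barrier in electronic energy above the reactant at its lowest located minimum at ωB97M-V/def2-TZVP//B3LYP-D3(BJ)/def2-SVP in the gas phase that comes to 32.6 kcal/mol. On the height of this saddle point, the blind forecast of 34.0 kcal/mol for the barrier in electronic energy above the reactant at its lowest located minimum at ωB97M-V/def2-TZVP//B3LYP-D3(BJ)/def2-SVP in the gas phase was 1.4 kcal/mol too high, which counts as a hit.

The first correction is the zero-point energy: going from electronic energy to electronic energy with zero-point energy at B3LYP-D3(BJ)/def2-SVP in the gas phase lowers the barrier, counted from the reactant at its lowest located minimum, by 1.2 kcal/mol. That kind of energy yields a barrier in electronic energy with zero-point energy above the reactant at its lowest located minimum at ωB97M-V/def2-TZVP//B3LYP-D3(BJ)/def2-SVP in the gas phase that comes to 31.4 kcal/mol. Enthalpy comes next: going from electronic energy to enthalpy at B3LYP-D3(BJ)/def2-SVP in the gas phase lowers the barrier, counted from the reactant at its lowest located minimum, by 1.4 kcal/mol. The enthalpy figure stands as a barrier in enthalpy above the reactant at its lowest located minimum at ωB97M-V/def2-TZVP//B3LYP-D3(BJ)/def2-SVP in the gas phase that comes to 31.2 kcal/mol. Harmonic free energy follows, with a barrier in free energy (harmonic, 1 atm) above the reactant at its lowest located minimum at ωB97M-V/def2-TZVP//B3LYP-D3(BJ)/def2-SVP in the gas phase that comes to 32.3 kcal/mol. Going from electronic energy to free energy (harmonic, 1 atm) at B3LYP-D3(BJ)/def2-SVP in the gas phase moves the barrier, counted from the reactant at its lowest located minimum, by 0.3 kcal/mol, which counts as about the same. Treating the low modes after Grimme leaves a barrier in free energy (low modes after Grimme, 1 atm) above the reactant at its lowest located minimum at ωB97M-V/def2-TZVP//B3LYP-D3(BJ)/def2-SVP in the gas phase that comes to 31.9 kcal/mol, and going from electronic energy to free energy (low modes after Grimme, 1 atm) at B3LYP-D3(BJ)/def2-SVP in the gas phase moves the barrier, counted from the reactant at its lowest located minimum, by 0.8 kcal/mol, which counts as about the same.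

The standard state of a free energy for a dissolved species is the reference concentration to which that species is referred. The harmonic treatment on a molar reference yields a barrier in free energy (harmonic, 1 M) above the reactant at its lowest located minimum at ωB97M-V/def2-TZVP//B3LYP-D3(BJ)/def2-SVP in the gas phase that comes to 32.3 kcal/mol. The low-mode treatment on the same reference yields a barrier in free energy (low modes after Grimme, 1 M) above the reactant at its lowest located minimum at ωB97M-V/def2-TZVP//B3LYP-D3(BJ)/def2-SVP in the gas phase that comes to 31.9 kcal/mol.

The path also offers a starting point of its own, the minimum at its reactant end, and from there the calculation has a barrier in electronic energy above the minimum at the reactant end of the path at ωB97M-V/def2-TZVP//B3LYP-D3(BJ)/def2-SVP in the gas phase that comes to 32.6 kcal/mol. For the balance of the whole step, the calculation arrives at a reaction energy in electronic energy between the separate, relaxed molecules of the two sides at ωB97M-V/def2-TZVP//B3LYP-D3(BJ)/def2-SVP in the gas phase that comes to -18.8 kcal/mol. The blind forecast of -17.0 kcal/mol for the reaction energy in electronic energy between the separate, relaxed molecules of the two sides at ωB97M-V/def2-TZVP//B3LYP-D3(BJ)/def2-SVP in the gas phase was 1.8 kcal/mol too high, which counts as a hit.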